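`C[S@:7](=[O:8])[S:4][CH2:2]c1ccccc1>>C[S:7][OH:8].c1ccc([CH:2]=[S:4])cc1`

`C[S@@:7](=[O:8])[S:4][CH2:2]c1ncco1>>C[S:7][OH:8].c1coc([CH:2]=[S:4])n1`

Taken from left to right as drawn, the one reaction is a syn elimination of a thiosulfinate over five centres, giving a thiocarbonyl compound and a sulfenic acid and so is the other.

Single change between the two: the phenyl member has a phenyl group on C2, and the oxazol-2-yl member has an oxazol-2-yl group there, a five-membered ring bonded to C2 through the carbon that lies between the ring's nitrogen and oxygen. Left-hand side, each member: one molecule, the thiosulfinate. S7 carries a methyl group, O8 and S4; S4 is joined to C2; C2 is a methylene carbon holding H2 and the group. Right-hand side, each member: two molecules. One is the sulfenic acid, identical in both members, with the methyl group on S7, then O8, then H2. The other is the thiocarbonyl compound, where C2 holds S4, the group and one hydrogen; this is the product that differs between the members. Bond changes, identical for both members: H2-O8 is a new bond on the right. H2-C2 breaks, and S4-S7 breaks. C2-S4 rises to a double bond, and S7-O8 drops to a single bond. On both sides the group is bonded to C2, an atom whose bonds change.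

What is compared throughout is the reaction energy at B3LYP-D3(BJ)/def2-SVP in the gas phase; reactants and products keep the structures optimised at B3LYP-D3(BJ)/def2-SVP, where their harmonic frequencies are computed as well; either member's reaction energy is a difference between the separate, relaxed molecules of the two sides: right-hand side less left-hand side; lower means more negative or less positive, and a lower member is named only where the two differ by more than 1.0 kcal/mol; in the free energies the temperature is 298.15 K and each molecule is an ideal gas at 1 atm; where one molecule becomes two, vibration is traded for the free motion of a further molecule, and the entropy so gained puts the reaction energy in free energy below the electronic one. The phenyl member has a reaction energy of 12.6 kcal/mol in electronic energy, the oxazol-2-yl member one of 16.2 kcal/mol: the phenyl member is lower in reaction energy by 3.6 kcal/mol. Taken in free energy, the reaction energy is -1.7 kcal/mol in the phenyl member's case and 1.7 kcal/mol in the oxazol-2-yl member's, so that the phenyl member lies 3.4 kcal/mol lower. On paper, the oxazol-2-yl member's reaction forwards and the phenyl member's backwards add up to an exchange, whose energy is the oxazol-2-yl member's reaction energy less the phenyl member's. On going from electronic energy to free energy the reaction energy of the phenyl member shifts by -14.3 kcal/mol, the one of the oxazol-2-yl member by -14.5 kcal/mol; the difference was +3.6 kcal/mol and becomes +3.4 kcal/mol: a change of 0.2 kcal/mol. For this class the count runs over 64 pairs, which draw on 51 reactions: a pair's difference changes by a median of 0.3 kcal/mol, against 13.8 kcal/mol for a reaction energy alone, both as sizes; in eight pairs out of ten the change is 0.7 kcal/mol or less; ranking is possible in electronic energy for 52 pairs: in free energy the ranking comes out the same in 50, opposite in none, too close to call in 2; this pair is part of that count. Given a further pair from this class, the difference in electronic energy serves as the estimate in free energy, to within 0.7 kcal/mol eight times out of ten; the lower member stays the lower in 50 of 52 pairs that can be ranked; for a single reaction energy the median shift is 13.8 kcal/mol, two times the difference's 0.3 kcal/mol or more; what is measured is the change of the kind of energy, not the error of the harmonic treatment. The rule, applied to this pair, misses by 0.2 kcal/mol, within the 0.7 kcal/mol allowed; and the phenyl member keeps the lower reaction energy from electronic energy to free energy.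

How often such an estimate holds was counted on some computed cases of the class; for further cases it may hold less often.

The def2-SVP basis is too small for the bonds of oxidised sulfur. With the geometries unchanged, a better level, ωB97M-V/def2-TZVP, gives electronic reaction energies of +18.7 kcal/mol for the phenyl member and +21.9 kcal/mol for the oxazol-2-yl member. In free energy that makes +4.4 kcal/mol for the phenyl member, which is uphill, not downhill.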